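At the reactant end of the path stand two partners, the nitrone `CC(C)(C)[N+:9](=[CH2:6])[O-:8]` and the alkene `N#CC[CH:5]=[CH2:7]`. Written as one line, the step is `CC(C)(C)[N+:9](=[CH2:6])[O-:8].N#CC[CH:5]=[CH2:7]>>CC(C)(C)[N:9]1[CH2:6][CH2:7][C@@H:5](CC#N)[O:8]1`. As drawn, from left to right, this step is a 1,3-dipolar cycloaddition of a nitrone to an alkene.

In the nitrone, N9 carries the tert-butyl group and a formal positive charge; it is double-bonded to the methylene carbon C6 and single-bonded to O8, which carries a formal negative charge. In the alkene, C5 and C7 share the double bond: C7 is a terminal methylene carbon, and C5 bears a hydrogen and the cyanomethyl group, whose cyano group takes no part in the bond changes as drawn. Comparing the two sides of the arrow, two new bonds form, C6-C7 and O8-C5. The three-atom chain C6, N9, O8 is joined at both ends to the two alkene carbons: C6 to C7 and O8 to C5. C6-N9 drops to a single bond, C7-C5 drops to a single bond, and the formal charges on N9 and O8 are gone. The product holds a ring of five atoms, O8, N9, C6, C7 and C5, in which C5 is a stereocentre bearing the cyanomethyl group.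

The transition state on this path is exo with respect to the cyanomethyl group, and in it the reacting atoms form a ring of five atoms. What remains open is where on the path it lies, how high it stands, and how far the bond changes have come there.

Unless the sentence names something else, read every energy as electronic energy at B3LYP-D3(BJ)/def2-SVP in the gas phase and every barrier as measured from the complex of the two partners. By bond order is meant the Wiberg bond order in the IAO basis.

The atoms to look at are C6 and C7, which are to join, and O8 and C5, which are to join. At 2% of the stretch of the path in which the bonds change, the electronic energy at B3LYP-D3(BJ)/def2-SVP in the gas phase is 2.8 kcal/mol above the complex of the two partners, with C6-C7 at 2.83 Å (bond order 0.05), O8-C5 at 2.59 Å (0.05).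

Where does the transition state lie? 54% of the stretch of the path in which the bonds change lies before the transition state. How high does it stand? The calculation finds a barrier that comes to 13.3 kcal/mol in electronic energy above the complex of the two partners at B3LYP-D3(BJ)/def2-SVP in the gas phase. Beside it stands a barrier that comes to 16.2 kcal/mol in electronic energy above the complex of the two partners at ωB97M-V/def2-TZVP//B3LYP-D3(BJ)/def2-SVP in the gas phase. How far have the bond changes come at that point? Judged by how far the bond changes have come at the transition state, 41% on average (under 40% early, over 60% late), the transition state is central; the per cent of the stretch says where it lies on the way, which is another measure. The path has a single stage.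

The two pairs C6 and C7, O8 and C5 are the ones to read again at the middle of the stretch. At 50% of the stretch of the path in which the bonds change, the electronic energy at B3LYP-D3(BJ)/def2-SVP in the gas phase is 13.1 kcal/mol above the complex of the two partners, with C6-C7 at 2.16 Å (bond order 0.39), O8-C5 at 2.15 Å (0.31). At 50% of that stretch the path is not yet at its end: the energy there lies 34.7 kcal/mol above the minimum at the product end of the path. The calculation gives a -21.6 kcal/mol reaction energy in electronic energy between the minima at the two ends of the path at B3LYP-D3(BJ)/def2-SVP in the gas phase.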